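At the reactant end of the path, the drawing shows two molecules with no bond between them, an azide and an alkyne: `Fc1ccc([N:1]=[N+:7]=[N-:4])cc1.COC(=O)C[C:3]#[C:6]C>>COC(=O)C[c:3]1[n:1](-c2ccc(F)cc2)[n:7][n:4][c:6]1C`.

As drawn, from left to right, this step is a 1,3-dipolar cycloaddition of an azide to an alkyne.

The azide is a chain of three nitrogen atoms running N1, N7, N4. N1 carries the aromatic carbon of a benzene ring, and that ring holds a fluorine atom in the para position. N7 is the central atom and bears the formal positive charge, and N4 is the terminal atom and bears the formal negative charge. In the alkyne, C3 and C6 are joined by a triple bond. C3 carries a methylene group that links it to the methyl ester group, and C6 carries a methyl group.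

The drawing calls for two new bonds: N1-C3 forms and N4-C6 forms. Each joins one end of the azide chain to one alkyne carbon. The product as drawn contains a five-membered ring with three nitrogen atoms and two carbon atoms. On that ring, the fluorinated benzene ring and the ester-bearing methylene group stand on neighbouring atoms, N1 and C3, and the methyl group stands on C6, next to N4.

Following N1-C3 and N4-C6 along the path takes distances, bond orders and energies. By bond order is meant the Wiberg bond order in the IAO basis, by charge the IAO charge. The setting, unless another is named: electronic energy, B3LYP-D3(BJ)/def2-SVP, the gas phase, with a barrier measured from the complex of the two partners.

Near the start of the stretch in which these bonds change, how long are N1-C3 and N4-C6, and what is the energy? 3% into the stretch of the path in which the bonds change, the electronic energy at B3LYP-D3(BJ)/def2-SVP in the gas phase stands at 15.8 kcal/mol above the complex of the two partners; N1-C3 is 2.49 Å long (bond order 0.07), N4-C6 is 2.44 Å long (0.08).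

How high is the barrier of this step? The calculation gives a 22.0 kcal/mol barrier at B3LYP-D3(BJ)/def2-SVP in the gas phase, in electronic energy, above the complex of the two partners, and alongside it stands a 26.6 kcal/mol barrier at ωB97M-V/def2-TZVP//B3LYP-D3(BJ)/def2-SVP in the gas phase, in electronic energy, above the complex of the two partners. The path runs in one stage.

Where does the transition state lie? The transition state comes at 29% of the stretch of the path in which the bonds change.

How far have the bond changes come at the transition state? Judged by how far the bond changes have come at the transition state, 22% on average (under 40% early, over 60% late), the transition state is early; the per cent of the stretch says where it lies on the way, which is another measure.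

What lengths and bond orders do N1-C3 and N4-C6 have at that place on the path? 29% into the stretch of the path in which the bonds change, the electronic energy at B3LYP-D3(BJ)/def2-SVP in the gas phase stands at 22.0 kcal/mol above the complex of the two partners; N1-C3 is 2.26 Å long (bond order 0.24), N4-C6 is 2.11 Å long (0.32).

At 29% of that stretch the path is not yet at its end: the energy there lies 82.7 kcal/mol above the minimum at the product end of the path. The whole step has a reaction energy of -60.7 kcal/mol at B3LYP-D3(BJ)/def2-SVP in the gas phase, in electronic energy, between the minima at the two ends of the path.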